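How high is the barrier for this step, and where does it leave the end against the start? Before any energy, I want to work through the drawing.

`C[C@@H]1OCC2(CCN(C)CC2)[C:6]1=[O:1].[IrH+:7]1<-2<-3<-4<-5(<-[c]6(C)[c]2([c-]5([c]4(C)[c]63C)C)C)<-[NH2:3]CC[N:2]1S(=O)(C)=O>>C[C@@H]1OCC2(CCN(C)CC2)[C@H:6]1[OH:1].[Ir+:7]<-1<-2<-3<-45([NH:3]CC[N:2]5S(=O)(C)=O)<-[c]5(C)[c]1(C)[c]4(C)[c-]2([c]35C)C`

Both geometries and energies were taken from a neural network potential named OrbMol v2. My notes begin at the metal. At the start Ir7 carries pentamethylcyclopentadienyl and a mesylated ethylenediamine. The carbon ligand is a five-membered ring with a methyl group on each ring carbon. The sulfonyl group sits on N2, and a chain of two carbons links N2 to N3, which gives a five-membered chelate ring through Ir7. H7 sits on the iridium as a hydride, and H3 sits on N3, which also carries a hydrogen of its own.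

The partner is a ketone, with C6 as the carbonyl carbon and O1 as its oxygen. C6 lies in a five-membered ring that also holds an ether oxygen. One neighbour of C6 is a ring carbon shared with a six-membered ring containing a methylated nitrogen, and the other neighbour is the carbon with the methyl group.

In kind, the step is a transfer of two hydrogens, one from iridium and one from nitrogen, to a carbonyl group. As drawn, C6-H7 and O1-H3 form, and Ir7-H7 and N3-H3 break. The end of the drawing has an alcohol at C6, with its configuration drawn, and N2 and N3 both remain on the iridium.

The drawing leaves some things open. Do the partners part at either end, and what charge does the whole carry? At the start and at the end the two molecules form a single complex. The whole is neutral, as the charges drawn on the metal and on its ring cancel.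

Do the hydrogens travel in step, or does one lead? Ir7-H7 passes from 1.61 Å at the outset to 2.04 Å at the top. N3-H3 runs from 1.02 Å at the outset to 1.14 Å at the top. The hydride still bridges metal and carbon at the transition state, nearer to carbon, while the proton is on the move. C6-H7 is 1.21 Å at the top and 1.10 Å at the finish. At the finish O1-H3 reads 0.98 Å. And what about the proton on its way to oxygen? No length is given for O1-H3 in the transition state, where the method is less sure.

Next comes the geometry of the transfer at the saddle. At the top the angle Ir7-H7-C6 comes to 153°. The angle N3-H3-O1 measures 164° at the top.

The carbonyl unit and the chelate come after that. At the top O1-C6 comes to 1.32 Å; it is 1.21 Å at the outset and 1.40 Å at the finish. At the top Ir7-N3 reads 2.11 Å; it is 2.15 Å at the outset and 1.99 Å at the finish. Ir7-N2 is 2.11 Å at the outset, 2.09 Å at the top and 2.01 Å at the finish.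

Now for the energies. OrbMol v2 aims to copy ωB97M-V/def2-TZVPD; a small network taught at that level on like steps corrected the electronic energies. Electronic energies include no zero-point energy, while a hydrogen moves in this step. Gas-phase electronic energy is meant, counted from the starting minimum. The answer to my first question is a 27.3 kcal/mol barrier. A single arrangement and conformer of the partners was followed, and a lower one may exist. The end lies 5.1 kcal/mol above the start. Alongside it stands a barrier that comes to 22.2 kcal/mol for the way back.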